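A: Here is the step as drawn: `N(Cc1cc(ccc1F)F)([C:5]([O:8][C:6](C)(C)[CH3:1])=[O:4])C1C[C@@H](C(F)(F)F)CC(C=1)=O>>[CH2:1]=[C:6](C)C.O=C1C=C(N([C:5]([OH:4])=[O:8])Cc2c(F)ccc(F)c2)C[C@H](C1)C(F)(F)F`. C6 carries three methyl groups, C1 among them, and O8. O8 sits on C5, which holds O4 by a double bond and also bears a nitrogen. That nitrogen has a difluorobenzyl group and a ring with a ketone and a trifluoromethyl group on it.

B: Which oxygen takes H1, and which bonds have to change?

A: H1 sits on C1 in the reactant and on O4 in the product. O4-H1 forms, C1-H1 breaks, and C6-O8 breaks. As drawn, C5-O4 turns into a single bond, O8-C5 turns into a double bond, and C6-C1 becomes double. C6 and C1 stay bonded in `CC(=C)C`, while O4, C5 and O8 stay together in `C1(=CC(=O)C[C@H](C(F)(F)F)C1)N(Cc1c(F)ccc(c1)F)C(O)=O`.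

A: The reaction is a loss of isobutene from a tert-butyl carbamate.

B: Where does H1 sit at the saddle point, between C1 and O4? And how far apart are C6 and O8 there?

A: Take the reactant lengths as the reference: the calculation yields a C6-O8 separation of 1.47 Å at the reactant end and C1-H1 at 1.09 Å in the path's first minimum. The optimised saddle point has 1.44 Å for O4-H1 and 2.24 Å for C6-O8 and 1.23 Å for C1-H1. Against that stands O4-H1 at 0.98 Å at the path's end.

B: What do the bond orders say about those three bonds?

A: The bond orders are Wiberg's, by GFN2-xTB. The two breaking bonds appear as C6-O8 with a bond order of 0.17 at the transition state and C1-H1 with a bond order of 0.57. The forming bond appears as O4-H1 with a bond order of 0.25.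

B: And what of C5-O4, O8-C5 and C6-C1, the bonds whose drawn multiplicity changes?

A: Those three come out as C5-O4 with a bond order of 1.39, O8-C5 with a bond order of 1.46 and C6-C1 with a bond order of 1.35.

B: How high does the step climb, and where do the products lie?

A: For the energies, the zero is the path's first minimum, with gas-phase electronic energy.

A: Energies and coordinates come from OrbMol v2, which is a neural network potential. The potential approximates ωB97M-V in def2-TZVPD. A small network trained on similar steps at the potential's target DFT level corrected the electronic energies.

A: The step carries an activation barrier of 39.3 kcal/mol. The barrier comes from one initial conformer.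

B: And the products?

A: The two products carry a reaction energy of 10.3 kcal/mol between the path's two minima, with the products together as one complex. The electronic energies include no zero-point energy, and a hydrogen moves in this step.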